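Bonds to sort out in `O=[S@:2]1[CH2:9][C:1](c2ccncc2)=[CH:4][CH2:5][O:6]1>>O=[S:2]=[O:6].c1cc([C:1](=[CH2:9])[CH:4]=[CH2:5])ccn1`: C9-S2 and C5-O6 break, and the drawing has no new link between atoms that start apart. As drawn, from left to right, this step is a retro-hetero-Diels-Alder loss of sulfur dioxide from a sultine to a diene.

The reactant is a six-membered ring of S2, C9, C1, C4, C5 and O6. S2 is a stereocentre as drawn: it carries an exocyclic oxygen through a double bond, plus its ring bonds to O6 and C9. C9 and C5 are both methylene carbons, with C9 on sulfur and C5 on the ring oxygen O6. C1 and C4 share the one carbon-carbon double bond of the ring. C4 has one hydrogen, and C1 carries the substituent, a pyridine ring attached through the carbon opposite its nitrogen.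

Breaking C9-S2 and C5-O6 cuts the ring at two places, giving two molecules. One is sulfur dioxide, where O6-S2 rises to a double bond. In the other, C9-C1 and C4-C5 each rise to a double bond and C1-C4 drops to a single bond. This new diene has methylene ends at C9 and C5, and its C1 bears the pyridine ring.

One level throughout, B3LYP-D3(BJ)/def2-SVP, geometries and harmonic frequencies included; 298.15 K, an ideal gas at 1 atm; in this class one molecule passes through the saddle point; each barrier is taken from the reactant at its lowest located minimum. This step's numbers are for its exo transition state, which lies above the endo one. Zero-point energy, thermal enthalpy and entropy all change on the way up; the first two changes, and minus the temperature times the third, make the electronic barrier a free energy of activation. This step's barrier: 21.5 kcal/mol in electronic energy, 19.3 kcal/mol in free energy; the correction is -2.2 kcal/mol. By itself the entropy term is -0.5 kcal/mol: on one molecule's way to the saddle point, translation and nearly all rotation stay as they were. -1.9 kcal/mol is the median correction over 324 of the class's steps, and -2.3 kcal/mol to -1.2 kcal/mol holds four in five of them; the step told here lies inside that range. With 1.9 kcal/mol taken off, the electronic barrier met the barrier in free energy within 0.7 kcal/mol in at least four of five counted steps; the same serves for a further step of the class. Tried on this step: 21.5 kcal/mol with 1.9 kcal/mol taken off comes to 19.6 kcal/mol; the calculation gives 19.3 kcal/mol: 0.3 kcal/mol off, inside the margin.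

How often such an estimate holds was counted on some computed cases of the class; for further cases it may hold less often.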